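`COC(=O)C[n:8]1[n:9][n:1][c:4](C(F)(F)F)[n:5]1>>COC(=O)C[N-:8][N+:5]#[C:4]C(F)(F)F.[N:9]#[N:1]`

`N#Cc1ccc(-[n:8]2[n:9][n:1][c:4](C(F)(F)F)[n:5]2)cc1>>N#Cc1ccc([N-:8][N+:5]#[C:4]C(F)(F)F)cc1.[N:9]#[N:1]`

Read from left to right, both reactions drawn here are of one class: each is a loss of dinitrogen from a 2-substituted tetrazole to a nitrile imine.

Same core in the (methoxycarbonyl)methyl member and the 4-cyanophenyl member: a five-membered ring of four nitrogens and one carbon. Going round it, the atoms run N8, N9, N1, C4, N5 and back to N8. C4 carries a trifluoromethyl group in both. Two ring bonds break, C4-N1 and N8-N9, and as drawn no new bond forms between atoms. That cuts the ring on two sides and frees N9 and N1, which leave as dinitrogen, drawn with a triple bond N9-N1. What remains is the open chain N8, N5, C4. In it C4-N5 is drawn as a triple bond, N5 has a formal positive charge and N8 a formal negative one, and the trifluoromethyl group is still on C4.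

The one change is the group on N8, an atom that loses a bond in the drawing, so the group stands directly on a reacting atom. In the (methoxycarbonyl)methyl member N8 bears a methylene carbon, and that carbon carries a methyl ester group, one atom further off. In the 4-cyanophenyl member N8 bears a benzene ring directly, with a cyano group on the ring carbon opposite the point of attachment. Each member gives dinitrogen and a nitrile imine that keeps its own group on N8.

Gaps of 1.0 kcal/mol or less are left uncalled; each structure is optimised at B3LYP-D3(BJ)/def2-SVP, and the harmonic frequencies are computed on it at the same level; both members' barriers are counted from the reactant at its lowest located minimum; the barriers are given at B3LYP-D3(BJ)/def2-SVP, in the gas phase, all of them; a free energy here means 298.15 K and an ideal gas at 1 atm for every molecule.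

The barriers in electronic energy are 43.2 kcal/mol for the (methoxycarbonyl)methyl member and 38.4 kcal/mol for the 4-cyanophenyl member; the 4-cyanophenyl member's is the lower by 4.8 kcal/mol.

The (methoxycarbonyl)methyl member comes to a barrier of 38.8 kcal/mol in free energy, the 4-cyanophenyl member to one of 34.2 kcal/mol; between the two lies a gap of 4.6 kcal/mol, the 4-cyanophenyl member being the lower.

The (methoxycarbonyl)methyl member's barrier moves by -4.4 kcal/mol from electronic energy to free energy, the 4-cyanophenyl member's by -4.2 kcal/mol: the gap (the 4-cyanophenyl member's barrier less the (methoxycarbonyl)methyl member's) goes from -4.8 kcal/mol to -4.6 kcal/mol and so moves by 0.2 kcal/mol.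

Taking the counted pairs of the class together, 46 pairs of 46 reactions, the sizes of the moves have these medians: 4.7 kcal/mol for a barrier, 0.2 kcal/mol for a gap; for eight of ten gaps the move is 0.6 kcal/mol or less; counted over the 30 pairs whose gap is called in electronic energy: the same order in free energy in 25, the other order in none, too close to call in 5; this pair is among those counted.

Should a further pair of this class come up, take the gap in electronic energy as the estimate of the gap in free energy, usually to within 0.6 kcal/mol; a barrier by itself moves by 4.7 kcal/mol in the median, at least twice as far as a gap (0.2 kcal/mol); what is counted is what the change of the kind of energy does to a pair's gap, not the error of the harmonic treatment.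

Here the gap moves by 0.2 kcal/mol, which is within the allowance of 0.6 kcal/mol; and the order stands: the lower barrier is the 4-cyanophenyl member's in electronic energy and in free energy.

How often such an estimate holds was counted on some computed cases of the class; for further cases it may hold less often.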